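Bonds to make and break, off the drawing `C/[N:7]=[N+:5](\C)[N-:9]C(=O)C(F)F.C[C:3]#[CH:6]>>C[N:7]1[N:5](C)[N:9](C(=O)C(F)F)[C:3](C)=[CH:6]1`: N7-C6 and N9-C3 form, and the list of breaks is empty.

As drawn, from left to right, this step is a 1,3-dipolar cycloaddition of an azimine to an alkyne.

The azimine is a chain of three nitrogens, N7, N5 and N9. N7 carries a methyl group and is double-bonded to N5. N5 carries the second methyl group and the formal plus charge. N9 carries the formal minus charge and a difluoroacetyl group, attached through its carbonyl carbon. The alkyne is propyne: C3 bears a methyl group, C6 bears a hydrogen, and a triple bond joins them. Note the pairing: N7, the methyl end of the chain, goes to the hydrogen-bearing C6, and N9, the acylated end, goes to the methyl-bearing C3. The product ring is five-membered, made up of N7, N5, N9, C3 and C6. N7-N5 drops to a single bond. C6-C3 becomes a double bond. The product as drawn is neutral at every atom, with three single bonds on each ring nitrogen.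

Every barrier here is an electronic energy at B3LYP-D3(BJ)/def2-SVP; the structures are the gas-phase ones throughout, and a solvent model is laid on them in single-point calculations; as its zero a barrier has the separated molecules.

This step has a barrier of 5.5 kcal/mol in the gas phase and one of 11.2 kcal/mol in a conductor-like polarizable continuum model of acetonitrile, and the shift is +5.7 kcal/mol.

Taking the 406 counted steps of the class together, the same change of medium shifts the barrier by +3.6 kcal/mol in the median, and by +1.4 kcal/mol to +5.9 kcal/mol in eight of ten; this step belongs to those counted and lies within that span.

For a further step that belongs to this class, its barrier in the gas phase plus 3.6 kcal/mol stands for the one in the conductor-like model of acetonitrile; the margin that goes with the estimate is 2.3 kcal/mol, the farthest that the span runs from its median; the margin tells how well the one medium's barrier can stand in for the other's, nothing on the continuum model's accuracy; the margin of this class is larger than half of its median shift (2.3 kcal/mol against 3.6 kcal/mol): in eight of ten counted steps the barrier shifts the same way, by +1.4 kcal/mol at one end and +5.9 kcal/mol at the other.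

This step's barrier by the rule is 5.5 kcal/mol plus 3.6 kcal/mol, which is 9.1 kcal/mol; computed in the conductor-like model of acetonitrile, the barrier is 11.2 kcal/mol; the gap, 2.1 kcal/mol, lies inside the margin; without the 3.6 kcal/mol of the rule the gap is 5.7 kcal/mol. With the geometries unchanged, a better level, ωB97M-V/def2-TZVP, gives this step a gas-phase barrier of 12.6 kcal/mol.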